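The bonds to be made and broken in `C[Si](C)(C)C[CH2:4][CH2:2][Se@:8](C)=[O:9]>>C[Se:8][OH:9].C[Si](C)(C)C[CH:4]=[CH2:2]` are three: H4-O9 forms, while H4-C4 and C2-Se8 break. As drawn, from left to right, this step is a selenoxide syn elimination.

The reactant `C[Se@:8](=[O:9])[CH2:2][CH2:4]C[Si](C)(C)C` is a single neutral molecule, and no formal charge is drawn on any of its atoms. Its selenium atom, Se8, carries three groups: a methyl group, O9 through a drawn double bond, and a carbon chain through C2. Se8 is also drawn as a stereocentre. The chain holds three carbon atoms between selenium and silicon. C2 is the methylene carbon bonded to Se8 and C4. C4 is a second methylene carbon, and H4 is one of its two hydrogens. Its remaining carbon neighbour, besides C2, is a third methylene carbon, which bears the trimethylsilyl group. That group stands one carbon away from the reacting atoms, and none of its bonds appears among those that change. The hydrogen that changes partner therefore starts on the carbon next to the one bearing selenium, and it ends on the oxygen of the same molecule's selenium group.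

The single reactant gives two neutral products. In `C[Se:8][OH:9]`, O9 bears the former H4 and is drawn with a single bond to Se8, and Se8 now has the methyl group and O9 as its two neighbours. In `[CH2:2]=[CH:4]C[Si](C)(C)C`, C4-C2 rises to a double bond. C2 is now a terminal methylene carbon, and C4 bears one hydrogen and the methylene carbon that carries the trimethylsilyl group.

In this class one molecule passes through the saddle point; level, geometries and harmonic frequencies: B3LYP-D3(BJ)/def2-SVP, gas phase; both barriers count from the reactant at its lowest located minimum. Added here is the change in zero-point energy, the energy that a molecule's vibrations keep even at absolute zero. The barrier goes from 18.7 kcal/mol in electronic energy to 15.0 kcal/mol with zero-point energy: by -3.7 kcal/mol. Four in five of 69 counted reactions of the class show a correction from -3.9 kcal/mol to -3.3 kcal/mol, median -3.6 kcal/mol. A margin of 0.3 kcal/mol around the electronic barrier less 3.6 kcal/mol took in at least four in five of these reactions: keep it for a further reaction. Here: 18.7 kcal/mol less 3.6 kcal/mol leaves 15.1 kcal/mol, against 15.0 kcal/mol computed: 0.1 kcal/mol apart, inside the margin. This step's electronic barrier is better taken from ωB97M-V/def2-TZVP, which on the same geometries gives 27.5 kcal/mol.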